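Look at the reactant, `[H]/N=[CH:1]\[O:6]/[C:2](C)=[CH:3]/O`, and ask what sits around the atoms that react. C1 is an imine carbon: it has a double bond to a nitrogen that carries a hydrogen, and a single bond to the ether oxygen O6. O6 is bonded in turn to C2, which bears a methyl group and a double bond to C3. C3 carries a hydroxyl group and a hydrogen. Now set the product beside it, `[H]/N=[CH:1]\[CH:3](O)[C:2](C)=[O:6]`. There C1 keeps its imine nitrogen but is attached to C3, and O6 is a carbonyl oxygen on C2.

Which bonds must change between the two drawings? C1-O6 breaks. C1-C3 forms. C2-C3 drops to a single bond. C2-O6 rises to a double bond. The imine carbon is handed from oxygen to carbon, and the four atoms C1, O6, C2 and C3 make up a ring of four at the transition state.

What would you expect from the drawings alone? A forecaster who saw only the structures reasoned that C3 should act as a nucleophile toward C1. It reasoned that the hydroxyl group on C3 and the methyl group on C2 should feed electron density into C3, but it was mistaken about the hydroxyl group, which pushes π density onto the far carbon, C2. The forecaster argued that the nitrogen lone pair could support positive character at C1 as its bond to oxygen weakens, so it expected the breaking bond to be further along than the forming one. For the geometry it expected a long forming carbon-carbon contact, and it expected a carbon-oxygen bond only partly broken. On the energy, the forecaster judged that a shift through a four-membered arrangement should be costly, and that the polar character and the energy released should bring that cost down somewhat.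

Now to the saddle point itself. How long are the two bonds there? The calculation gives C1-O6 at 1.84 Å and C1-C3 at 2.12 Å at the transition state. On the breaking bond: the forecast of 1.85 Å for C1-O6 came out 0.01 Å too long, which counts as a hit. On the forming bond: the forecast of 2.15 Å for C1-C3 came out 0.03 Å too long, which counts as a hit.

How far has each bond come? You need a convention before you can answer: bond orders are Wiberg bond orders in the IAO basis and charges are IAO charges, at B3LYP-D3(BJ)/def2-SVP on the data set's geometries. The calculation finds C1-O6 with a bond order of 0.45 at the transition state and C1-C3 with a bond order of 0.36. On the share of change: C1-O6 stands at 57% of its change in bond order, and C1-C3 stands at 38% of its change in bond order. On the comparison of the two: the blind forecast that C1-O6 would be further along than C1-C3 at the transition state has the numbers leaning in its favour: they put C1-O6 ahead, though not by enough on every measure for a firm call. The other two bonds of the ring appear as C2-C3 with a bond order of 1.30 at the transition state and C2-O6 with a bond order of 1.40. Where does the charge sit on the three atoms involved in the transfer? The calculation puts a charge of 0.15 e on C1, a charge of -0.10 e on C3 and a charge of -0.41 e on O6. Does this picture look like the reactant or like the product? On average, the two forming and breaking bonds have made 47% of their change in bond order on average at the transition state, and the saddle point is central.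

Only now do we ask about energies, and one convention comes with them: what follows is electronic energy at B3LYP-D3/TZVP in the gas phase wherever nothing else is named, with each barrier counted from the reactant as the data set optimised it on its own. The RGD1 data set gives the energies, at B3LYP-D3/TZVP; ours, on the set's geometries, are the bond orders and charges, at B3LYP-D3(BJ)/def2-SVP; the set assigned the saddle point to this reaction with a trained classifier, and it reports no path followed from it at a DFT level. The data set lists this step in the opposite direction: the side told here as the reactant is the one that it lists as the product, and the barrier told here is counted from the data set's own energies of the saddle point and of that side.

How high is the climb? The calculation gives a 51.4 kcal/mol barrier in electronic energy at B3LYP-D3/TZVP in the gas phase (above the reactant as the data set optimised it on its own). On that height: the blind forecast of 37.0 kcal/mol for the barrier in electronic energy at B3LYP-D3/TZVP in the gas phase (above the reactant as the data set optimised it on its own) came out 14.4 kcal/mol too low. How do the two sides compare? The calculation gives a reaction energy in electronic energy at B3LYP-D3/TZVP in the gas phase (between the molecules of the two sides, each as the data set optimised it on its own) that comes to -15.6 kcal/mol. And the way back? For the back reaction the calculation gives a reverse barrier in electronic energy at B3LYP-D3/TZVP in the gas phase (above the product as the data set optimised it on its own) that comes to 67.0 kcal/mol.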